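Look at what sits on the reacting atoms in `C[Si](C)(C)O[C:3]1=[C:5](C)[CH2:6][S@@:1](=O)[O:7][CH2:8]1>>C[Si](C)(C)O[C:3]([C:5](C)=[CH2:6])=[CH2:8].O=[S:1]=[O:7]`: C3 carries a trimethylsilyloxy group, C5 carries a methyl group, and the ring's double bond joins these two carbons. The step drawn here, read from left to right, is a retro-hetero-Diels-Alder loss of sulfur dioxide from a sultine to a diene. What is the molecule on the reactant side? It is a six-membered ring, the sultine, running C3, C5, C6, S1, O7, C8 and back to C3, with C6 and C8 as its two methylene carbons. S1 is a stereocentre as drawn, and it bears a second oxygen, doubly bonded and outside the ring. What stands on the product side? Two molecules: an open-chain diene with C6 and C8 as its methylene ends, and sulfur dioxide, made of S1, O7 and that second oxygen. Which bonds are gone? Two of them: C6-S1 breaks, and C8-O7 breaks. Which bonds are new? No pair of atoms that stood apart in the ring is bonded on the product side; what you find instead are changes of order between atoms already joined. C5-C3 drops to a single bond. C6-C5 rises to a double bond, C3-C8 rises to a double bond, and O7-S1 rises to a double bond. The geometries, the harmonic frequencies and the energies all come from one level, B3LYP-D3(BJ)/def2-SVP in the gas phase; for both reaction energies the reactant side's energy is taken off the product side's: a difference between the separate, relaxed molecules of the two sides; the class is one in which one molecule becomes two; each species counts as an ideal gas at 1 atm, 298.15 K. In electronic energy the reaction energy is 17.9 kcal/mol, in free energy 0.7 kcal/mol: this step's correction comes to -17.2 kcal/mol. One molecule ends as two, so vibration has turned into free motion: the entropy term alone comes to -14.7 kcal/mol; beside the entropy term stands -2.5 kcal/mol of zero-point energy and thermal enthalpy. Over all 8,144 computed steps in which one molecule becomes two, whatever their class, none larger than 24 non-hydrogen atoms, the corrections have their median at -15.1 kcal/mol; -17.1 kcal/mol to -13.3 kcal/mol holds four in five; where no class is known, take 15.1 kcal/mol off the electronic reaction energy and keep a margin of 2.0 kcal/mol. That margin comes from the steps counted, most of which lose a small molecule, and does not hold for every class: many steps that split a molecule take off about 18 kcal/mol. Among 326 counted steps of this class the median correction is -16.3 kcal/mol; -17.0 kcal/mol to -15.7 kcal/mol holds four in five; this step lies under that range. The finer rule puts the reaction energy in free energy of a further step of the class at its electronic reaction energy less 16.3 kcal/mol, margin 0.7 kcal/mol (how far that range reaches from its median); the margins told here describe the correction's spread, not the reaction energy's accuracy. Here the rule by the count of molecules yields 2.8 kcal/mol and the calculation 0.7 kcal/mol: a gap of 2.1 kcal/mol, outside that rule's margin of 2.0 kcal/mol. The class's rule, worked likewise: 17.9 kcal/mol less 16.3 kcal/mol gives 1.6 kcal/mol, 0.9 kcal/mol from the computed 0.7 kcal/mol, outside the class's margin of 0.7 kcal/mol; on this step the class's rule is the closer of the two. The def2-SVP basis is too small for the bonds of oxidised sulfur. With the geometries unchanged, a better level, ωB97M-V/def2-TZVP, gives this step an electronic reaction energy of +10.0 kcal/mol. In free energy that makes -7.2 kcal/mol, which is downhill, not uphill.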